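In `C[C:4](C)=[O+:7][O-:3].C1CC1C1([SH:6])CC1>>C[C:4](C)([O:7][OH:3])[S:6]C1(C2CC2)CC1`, C4 carries two methyl groups and a double bond to O7; O7 bears a formal positive charge and is joined to O3, which bears a formal negative charge. The step drawn here, read from left to right, is an addition of the S-H bond of a single thiol molecule across a carbonyl oxide, computed in the gas phase. Partner A is `C[C:4](C)=[O+:7][O-:3]`, which bears O3, C4 and O7, and partner B is `[SH:6]C1(C2CC2)CC1`, which bears S6 and H6. Partner B consists of two three-membered rings linked by a single bond. S6 stands on a ring carbon at that link, and H6 stands on S6. Two bonds form, C4-S6 and O3-H6, and S6-H6 breaks, while C4-O7 drops to a single bond. The product `C[C:4](C)([O:7][OH:3])[S:6]C1(C2CC2)CC1` has C4 carrying both methyl groups, S6 and O7, and O7 joined to O3, which now holds the former H6.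

Two questions remain open from the drawing. Which frontier orbitals of the two partners lie closest in energy? How far has each bond come at the saddle point, and does H6 leave S6 as it arrives at O3? On the orbitals, the gap from the HOMO of partner B to the LUMO of partner A at B3LYP-D3(BJ)/def2-SVP, 4.7 eV, is smaller than the gap from the HOMO of partner A to the LUMO of partner B at B3LYP-D3(BJ)/def2-SVP, 6.8 eV.

The thiol enters with an S6-H6 distance of 1.37 Å at the reactant end of the path. The optimised saddle point has 2.65 Å for C4-S6 and 1.45 Å for O3-H6 and 1.50 Å for S6-H6 at the transition state. The path ends with a C4-S6 distance of 1.88 Å at the product end of the path and an O3-H6 distance of 0.98 Å. For the electronic picture, the bond orders are of Wiberg's kind, in the IAO basis and the charges are IAO charges, at B3LYP-D3(BJ)/def2-SVP. The transition state carries a bond order of 0.25 for C4-S6 at the transition state, a bond order of 0.28 for O3-H6 and a bond order of 0.68 for S6-H6. In terms of progress, C4-S6 has made 26% of its change in bond order, O3-H6 has made 30% of its change in bond order and S6-H6 has made 28% of its change in bond order. O3-H6 and S6-H6 are about equally far along at the transition state, and along the path O3-H6 and S6-H6 change together. Along the path the bonds change in one stage, with a synchronicity of 0.97 at the transition state. The transition state is early, and the three forming and breaking bonds have made 28% of their change in bond order on average at the transition state.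

How high is the step, and where does it end? For the energies, unless something else is named, an energy here is a free energy (low modes after Grimme, 1 M) at ωB97M-V/def2-TZVP on geometries from B3LYP-D3(BJ)/def2-SVP in the gas phase and a barrier is counted from the separated molecules. The calculation gives a 10.4 kcal/mol barrier at ωB97M-V/def2-TZVP//B3LYP-D3(BJ)/def2-SVP in the gas phase, in free energy (low modes after Grimme, 1 M), above the separated molecules. The step ends with a reaction energy of -27.2 kcal/mol at ωB97M-V/def2-TZVP//B3LYP-D3(BJ)/def2-SVP in the gas phase, in free energy (low modes after Grimme, 1 M), between the separate, relaxed molecules of the two sides.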